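`FC(F)(F)O[CH2:8][C:2][Cl:6]`

The bonds that have to be made and broken, H8-C2 and H8-C8, stand in the labelled reaction `FC(F)(F)O[CH2:8][C:2][Cl:6]>>FC(F)(F)O/[CH:8]=[CH:2]/[Cl:6]`. As drawn, from left to right, this step is a 1,2-shift of hydrogen in a singlet carbene. The reactant `FC(F)(F)O[CH2:8][C:2][Cl:6]` is a neutral chain of three carbons and one oxygen. At one end stands the trifluoromethoxy group, whose carbon bears three fluorine atoms and whose oxygen is joined to C8. C8 is a saturated carbon with four single bonds: to that oxygen, to C2, to H8 and to a second hydrogen that carries no label. C2 is the carbene centre. It has two bonds only, one to C8 and one to Cl6, and it bears no hydrogen. The two reacting carbons are therefore neighbours, and H8 starts on the one with four bonds and ends on the one with two. H8-C8 breaks and H8-C2 forms, and this one hydrogen is the only atom that changes its partner. C2-Cl6 is drawn as a single bond on both sides. The carbon-oxygen bond at C8, the unnamed hydrogen on C8 and the whole trifluoromethoxy group stay as drawn. In the product `FC(F)(F)O/[CH:8]=[CH:2]/[Cl:6]`, C8-C2 rises to a double bond; C8 now bears the oxygen and one hydrogen, C2 bears Cl6 and the former H8, and the oxygen and Cl6 are drawn on opposite sides of that double bond. Both barriers count from the reactant at its lowest located minimum, at B3LYP-D3(BJ)/def2-SVP in the gas phase, with geometries and harmonic frequencies of that level; in this class one molecule passes through the saddle point. Vibrations keep half a quantum each even at absolute zero: the zero-point energy; its change on the way to the saddle point goes into the barrier. In electronic energy 14.2 kcal/mol, with zero-point energy 12.1 kcal/mol: this reaction's correction comes to -2.1 kcal/mol. 117 reactions of the class are counted: their median correction is -2.0 kcal/mol, and four of five run from -2.6 kcal/mol to -1.6 kcal/mol. For a further reaction of the class: its electronic barrier less 2.0 kcal/mol, margin 0.6 kcal/mol: enough in at least four of five counted reactions. What the median correction gives here, 12.2 kcal/mol, misses the computed 12.1 kcal/mol by 0.1 kcal/mol: inside the margin.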